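How high is the barrier of this step, and what margin do I keep on a further step of its class?

Let us begin with the drawing: `CC(C)(C)[C:7]1=[CH:2][CH:1]=[CH:8][CH2:3][S:4]1>>CC(C)(C)[C:7](/[CH:2]=[CH:1]\[CH:8]=[CH2:3])=[S:4]`. On the left stands a six-membered ring of five carbons and one sulfur. S4 has two neighbours, C7 and C3. C7 carries a tert-butyl group, and C3 is a methylene carbon with two hydrogens. The other ring carbons, C2, C1 and C8, bear one hydrogen each. The ring holds two double bonds, one between C7 and C2 and one between C8 and C1.

The step drawn here, read from left to right, is a six-electron ring opening of a 2H-thiopyran, in which the bond from sulfur to the saturated ring carbon breaks, to an open-chain thiocarbonyl compound with a cis middle double bond.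

Now the bonds, one at a time. S4-C3 breaks, and with it the ring is gone. S4-C7 rises to a double bond. C2-C7 drops to a single bond. C1-C2 rises to a double bond. C8-C1 drops to a single bond. C3-C8 rises to a double bond. The new chain ends are these: S4 is a terminal sulfur bonded to C7 alone, and C3 is a methylene end bonded to C8 alone, while C7 bears S4, C2 and the tert-butyl group.

In the steps of this class one molecule passes through the saddle point; either barrier is a height above the reactant at its lowest located minimum; energies, harmonic frequencies and geometries are from B3LYP-D3(BJ)/def2-SVP, the gas ideal, 1 atm, 298.15 K. A Gibbs free energy of activation adds to the electronic barrier the changes in zero-point energy, thermal enthalpy and, times minus the temperature, entropy. This step shows 27.7 kcal/mol as electronic barrier and 25.9 kcal/mol in free energy, hence a correction of -1.8 kcal/mol. A lone molecule gives up neither its translation nor much of its rotation on the way up, so the entropy term stays small: -0.5 kcal/mol. With 290 of the class's steps counted the median correction is -1.6 kcal/mol; four in five range from -2.0 kcal/mol to -1.2 kcal/mol; the step told here lies inside that range. Once 1.6 kcal/mol was taken off, the electronic barrier came within the margin, 0.4 kcal/mol, of the barrier in free energy in at least four of five counted steps; estimate a further step likewise. Applied here the rule yields 26.1 kcal/mol, the calculation 25.9 kcal/mol; that leaves 0.2 kcal/mol, which is inside the margin. With the geometries unchanged, a better level, ωB97M-V/def2-TZVP, gives this step an electronic barrier of 35.6 kcal/mol.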